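The bonds to be made and broken in `O=C(C(F)(F)F)[C:9]#[N+:3][S-:4].FC(F)(F)Oc1ccc([C:6]#[N:2])cc1>>O=C(C(F)(F)F)[c:9]1[n:3][s:4][c:6](-c2ccc(OC(F)(F)F)cc2)[n:2]1`: which are they, and what barrier does the step carry in the calculation?

The step drawn here, read from left to right, is a 1,3-dipolar cycloaddition of a nitrile sulfide to a nitrile.

The answer starts from the two molecules. The nitrile sulfide is `O=C(C(F)(F)F)[C:9]#[N+:3][S-:4]`: a chain of C9, N3 and S4, with a triple bond between C9 and N3, a formal plus charge on N3 and a formal minus charge on S4. C9 carries a trifluoroacetyl group, a ketone carbonyl whose carbon also bears the trifluoromethyl group. S4 is the terminal atom of the chain and bears nothing else. The nitrile is `FC(F)(F)Oc1ccc([C:6]#[N:2])cc1`: C6 is triple-bonded to N2, and C6 stands on a benzene ring that carries a trifluoromethoxy group at the para position. N2 is the terminal atom of this cyano group and bears no substituent.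

Two bonds have to be made: C9-N2 joins the carbon end of the nitrile sulfide to the nitrogen of the nitrile, and S4-C6 joins its sulfur end to the nitrile carbon. None has to be broken outright. C9-N3 and N2-C6 are triple bonds as drawn in the reactants; in the product neither is triple.

The product `O=C(C(F)(F)F)[c:9]1[n:3][s:4][c:6](-c2ccc(OC(F)(F)F)cc2)[n:2]1` holds a new five-membered ring of C9, N3, S4, C6 and N2, and its formal charges are gone. In this ring C9 bears the trifluoroacetyl group and C6 the para-substituted benzene ring.

Geometries from B3LYP-D3(BJ)/def2-SVP; on them electronic energies in the gas phase, barriers from the separated molecules. At B3LYP/def2-SVP this step's barrier is 10.4 kcal/mol, at B3LYP-D3(BJ)/def2-SVP 3.7 kcal/mol: a move by -6.7 kcal/mol. For that change the class's median is -6.5 kcal/mol over 30 steps computed alike; eight of ten lie between -7.0 kcal/mol and -5.8 kcal/mol; this step lies inside that span. In eight of ten or more of these steps the class's median, added to the barrier at B3LYP/def2-SVP, gave the barrier at B3LYP-D3(BJ)/def2-SVP to within 0.7 kcal/mol: on a next step of the class computed alike allow for that much. For this step the sum is 3.9 kcal/mol and the barrier at B3LYP-D3(BJ)/def2-SVP 3.7 kcal/mol: 0.2 kcal/mol apart, within the allowance; with nothing added the two barriers lie 6.7 kcal/mol apart; this step is itself among the 30 steps counted.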